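A: Start with what the forecaster could see. It had the two drawn structures, `C[N:7]1C[C:2](C#N)=[N:9][C:5]1=O` and `CN1CC1(C#N)N=C=O`, the list of bonds that change, and the method. It had no energy, no length, no bond order.

B: And what do the structures alone say?

A: The reactant is a five-membered ring. N7 bears the methyl group and is bonded to the carbonyl carbon C5. C2 bears the cyano group and is doubly bonded to N9. In the step N7-C5 breaks and N7-C2 forms, so a three-membered ring of N7, C2 and the methylene carbon closes. C2-N9 drops to a single bond, and C5-N9 rises to a double bond. The isocyanate group then hangs from C2.

B: What did the forecaster make of that?

A: The forecaster reasoned that the electrons would have to reorganise through a tight four-membered array of N7, C2, N9 and C5. It thought that such an arrangement should be costly for a thermal step. The forecaster argued that the cyano group would help by making C2 electrophilic, and that the methyl group should make N7 a reasonable nucleophile. Against this, it expected a price for the small ring and for the lost conjugation of N7 with the carbonyl group.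

B: And the look of the saddle point?

A: The forecaster judged that the product should lie above the reactant. It therefore expected a late transition state, with the new bond advanced and the old one stretched. It also guessed that the breaking bond would still be the shorter of the two.

B: Then to the optimised geometry. Is it really one saddle point, and what moves there?

A: The stationary point has a single imaginary frequency of 467i cm-1, and the reacting atoms form a ring of four atoms there. As for the motion, of the stretching of the two forming and breaking bonds in the imaginary mode, N7-C2 makes up 72%.

B: How long is the new bond?

A: For the closing contact the optimised structure has N7-C2 measuring 1.76 Å at the transition state, on the way to N7-C2 measuring 1.45 Å at the product end of the path. The blind forecast of 1.98 Å for N7-C2 at the transition state came out 0.22 Å too long.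

B: And the bond to the carbonyl carbon?

A: It starts with N7-C5 measuring 1.38 Å at the reactant end of the path, and the saddle point has N7-C5 measuring 1.63 Å at the transition state. On this second distance, the forecast of 1.88 Å for N7-C5 came out 0.25 Å too long.

B: Lengths are one measure. How far have the bonds come electronically?

A: A definition is needed here: by bond order is meant the Wiberg bond order in the IAO basis, by charge the IAO charge, at B3LYP-D3(BJ)/def2-SVP. The analysis finds an N7-C2 bond order of 0.54 at the transition state and an N7-C5 bond order of 0.68. The two bonds of the N9 bridge show a C2-N9 bond order of 1.18 and a C5-N9 bond order of 1.36.

B: Expressed as progress?

A: N7-C2 stands at 56% of its change in bond order, and N7-C5 stands at 41% of its change in bond order. On average the two forming and breaking bonds stand at 49% of their change in bond order. The same analysis yields a synchronicity of 0.85 at the transition state, and along the path the bonds change in one stage.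

B: Where on the path does that place the saddle point?

A: The blind forecast that the transition state would be late does not hold: the transition state is central.

B: Does any charge pile up on the migrating nitrogen or on C2?

A: N7 carries a charge of -0.19 e on N7 at the reactant end of the path and a charge of -0.17 e on N7 at the transition state. C2 goes from a charge of 0.14 e on C2 at the reactant end of the path to a charge of 0.25 e on C2 at the transition state.

B: Now the energies. Under which convention?

A: For everything that comes next, the level is M06-2X/def2-TZVP//B3LYP-D3(BJ)/def2-SVP in the gas phase and the energies are given in electronic energy, unless something else is named; a barrier is counted from the minimum at the reactant end of the path. Between the two ends, the calculation gives a reaction energy of 26.2 kcal/mol in electronic energy between the minima at the two ends of the path at M06-2X/def2-TZVP//B3LYP-D3(BJ)/def2-SVP in the gas phase.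

B: And the height of the climb?

A: The step has a barrier of 68.9 kcal/mol in electronic energy above the minimum at the reactant end of the path at M06-2X/def2-TZVP//B3LYP-D3(BJ)/def2-SVP in the gas phase. Set against that figure, the blind forecast of 50.0 kcal/mol for the barrier in electronic energy above the minimum at the reactant end of the path at M06-2X/def2-TZVP//B3LYP-D3(BJ)/def2-SVP in the gas phase came out 18.9 kcal/mol too low.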